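What could the forecaster see? It saw the structures and the bonds that change; it saw no energy, no length and no bond order from the calculation. The step as drawn is `C=C[N:6]=[N+:8]=[N-:9].c1cncc(C[C:4]#[CH:3])c1>>C=C[n:6]1[n:8][n:9][c:4](Cc2cccnc2)[cH:3]1`.

As drawn, from left to right, this step is a 1,3-dipolar cycloaddition of an azide to an alkyne.

For the names used from here on, partner A is `C=C[N:6]=[N+:8]=[N-:9]`, which bears N6, N8 and N9, and partner B is `[CH:3]#[C:4]Cc1cccnc1`, which bears C3 and C4. Reading the drawing, the product holds a five-membered ring made of N6, N8, N9, C4 and C3. The vinyl group stays on N6, the methylene that carries the pyridine ring stays on C4, and C3 keeps its hydrogen. Two bonds form, N6-C3 and N9-C4, and these close the ring.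

What would someone reason from that much? From the structures alone one would expect a climb paid for in distortion. The forecaster reasoned that the linear azide unit must bend and that the alkyne must distort toward the bent geometry of the ring; both costs should come due before the new bonds pay back. The forecaster judged the pyridylmethyl group a simple alkyl substituent that should bring no activation. The forecaster expected little electronic lowering of the barrier and put a figure on it, counted from the complex of the two partners. The forecaster reasoned that N6-C3 should be the shorter forming bond, since the terminal carbon C3 should be the more open end. N9-C4 to the substituted carbon should be the longer one. The forecaster pictured partly formed bonds in a strongly exothermic step and concluded that the saddle point should be central.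

Each of those claims needs its own number, and the energies need a convention.

Here the level is ωB97M-V/def2-TZVP//B3LYP-D3(BJ)/def2-SVP in the gas phase, energies are told in electronic energy and a barrier is measured from the complex of the two partners, save where something else is named.

What do the isolated partners offer each other? Partner A has the HOMO of partner A at -6.6 eV at B3LYP-D3(BJ)/def2-SVP and the LUMO of partner A at -1.1 eV at B3LYP-D3(BJ)/def2-SVP. Partner B has the HOMO of partner B at -7.0 eV at B3LYP-D3(BJ)/def2-SVP and the LUMO of partner B at -0.8 eV at B3LYP-D3(BJ)/def2-SVP. Which pairing of orbitals is the narrower one? The gap from the HOMO of partner A to the LUMO of partner B at B3LYP-D3(BJ)/def2-SVP, 5.8 eV, and the gap from the HOMO of partner B to the LUMO of partner A at B3LYP-D3(BJ)/def2-SVP, 5.8 eV, are about the same.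

Next comes the price of bending each partner into its shape at the saddle point. The electronic distortion energy of partner B at B3LYP-D3(BJ)/def2-SVP in the gas phase, 7.7 kcal/mol, is smaller than that of partner A, 18.8 kcal/mol. How do these costs and the payment between the partners combine? The 18.8 kcal/mol of electronic energy to distort partner A, the 7.7 kcal/mol of electronic energy to distort partner B and the electronic interaction energy of -12.1 kcal/mol between them add up to the barrier of 14.4 kcal/mol in electronic energy above the separated molecules at B3LYP-D3(BJ)/def2-SVP in the gas phase.

How high is the climb from the complex? The calculation gives a barrier that comes to 25.0 kcal/mol above the complex of the two partners, in electronic energy at ωB97M-V/def2-TZVP//B3LYP-D3(BJ)/def2-SVP in the gas phase. The blind forecast of 27.0 kcal/mol for the barrier in electronic energy above the complex of the two partners at ωB97M-V/def2-TZVP//B3LYP-D3(BJ)/def2-SVP in the gas phase was 2.0 kcal/mol too high, which counts as a hit. Beyond the saddle point comes a reaction energy of -68.4 kcal/mol between the minima at the two ends of the path, in electronic energy at ωB97M-V/def2-TZVP//B3LYP-D3(BJ)/def2-SVP in the gas phase.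

Now the geometry: how far apart are the reacting atoms at the saddle point? The optimised structure has N6-C3 measuring 2.21 Å at the transition state. The forecast of 2.18 Å for N6-C3 was 0.03 Å too short, which counts as a hit. For the other forming bond, the same structure has N9-C4 measuring 2.16 Å. The forecast of 2.28 Å for N9-C4 was 0.12 Å too long, which counts as a hit. Set side by side, N6-C3 at the transition state, 2.21 Å, is longer than N9-C4, 2.16 Å. The drawn ring gives the yardstick, with N6-C3 measuring 1.37 Å at the product end of the path and N9-C4 measuring 1.37 Å.

A distance leaves open how much bonding is present, so that has to be asked separately. The bond orders are of Wiberg's kind, in the IAO basis and the charges are IAO charges, at B3LYP-D3(BJ)/def2-SVP. The saddle point has N6-C3 with a bond order of 0.27 at the transition state and N9-C4 with a bond order of 0.30. Inside the partners, the same structure has N8-N9 with a bond order of 2.12 and C3-C4 with a bond order of 2.53.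

Has charge moved on the atoms that meet? The calculation has N6 with a charge of -0.26 e at the reactant end of the path, and then N6 with a charge of -0.17 e at the transition state. At the alkyne end it has C3 with a charge of -0.24 e at the reactant end of the path, and then C3 with a charge of -0.19 e at the transition state.

One question remains: where on the path does this structure stand? N6-C3 has made 22% of its change in bond order, and N9-C4 has made 23% of its change in bond order. The calculation assigns a synchronicity of 0.98 at the transition state, and at the transition state, N9-C4 and N6-C3 are about equally far along. The path runs in one stage. The two forming bonds have made 22% of their change in bond order on average at the transition state. The blind forecast that the transition state would be central does not hold: the saddle point is early.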